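`C[CH:8](N)[NH:4][CH:1](C)C`

Look at what the forecaster thought on seeing the two structures: it reasoned that the product carries a positive nitrogen next to a negative carbon. The forecaster argued that a species with charges drawn apart in this manner should stand high above a closed-shell reactant when nothing surrounds it. From that the forecaster concluded that the transition state should resemble the product side. It reasoned that the two hydrogens would then stand close to each other, near the distance in the hydrogen molecule, and that C1-H1 would be substantially stretched. The forecaster thought that the methyl groups on C1 and the amino group on C8 would help only a little. It reasoned that the overlap between the two departing hydrogens would be poor, so the barrier should stay very high.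

Now read the structures yourself. The reactant is `C[CH:8](N)[NH:4][CH:1](C)C`. What sits between the two reacting carbons? One nitrogen, N4, bonded to both C1 and C8. C1 carries two methyl groups and H1. C8 carries a methyl group, an amino group and H8. The products are `C[C-:8](N)[NH+:4]=[C:1](C)C` and `[H][H]`. Between the pictures, C8-H8 breaks, C1-H1 breaks and H1-H8 forms. As drawn, C1-N4 rises to a double bond, N4 bears the positive formal charge and C8 the negative one. How many atoms make up the reacting ring? Five: C1, N4, C8, H8 and H1.

What does the saddle point look like? The calculation gives lengths of 0.89 Å for H1-H8 and 1.80 Å for C8-H8 and 1.77 Å for C1-H1 at the transition state. A word on terms, which you need from here on: the bond orders are of Wiberg's kind, in the IAO basis and the charges are IAO charges, at B3LYP-D3(BJ)/def2-SVP on the data set's geometries. For the two bonds to nitrogen the calculation gives a bond order of 1.20 for C8-N4 at the transition state and a bond order of 1.25 for C1-N4. For the new bond it gives a bond order of 0.66 for H1-H8. On the two bonds from carbon to hydrogen: the bond order of C8-H8 at the transition state, 0.26, and that of C1-H1, 0.27, are about the same. On the three bonds as a group: the three forming and breaking bonds have made 70% of their change in bond order on average at the transition state. Do the two hydrogens carry charge there? The calculation gives a charge of -0.06 e on H8 and a charge of -0.04 e on H1.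

Now you need energies, and a convention for them: what follows is electronic energy at B3LYP-D3/TZVP in the gas phase wherever nothing else is named, with each barrier counted from the reactant as the data set optimised it on its own. The energies are the RGD1 data set's own, at B3LYP-D3/TZVP; the set assigned the saddle point to this reaction with a trained classifier and reports no path followed from it at a DFT level; bond orders and charges are ours, at B3LYP-D3(BJ)/def2-SVP on the data set's geometries. How high is the climb? The calculation gives a barrier of 69.4 kcal/mol in electronic energy at B3LYP-D3/TZVP in the gas phase (above the reactant as the data set optimised it on its own). Where do the products stand? The calculation gives a 61.3 kcal/mol reaction energy in electronic energy at B3LYP-D3/TZVP in the gas phase (between the molecules of the two sides, each as the data set optimised it on its own). And the way back? For that direction the calculation gives a reverse barrier in electronic energy at B3LYP-D3/TZVP in the gas phase (above the separate products, each as the data set optimised it on its own) that comes to 8.0 kcal/mol.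

That leaves the verdicts, item by item. On the position of the saddle point: the blind forecast that the transition state would be late holds: the saddle point is late. On the new bond between the hydrogens: the blind forecast of 1.02 Å for H1-H8 at the transition state is 0.13 Å longer than the calculated value and counts as a hit. On the bond at C1: the forecast of 1.52 Å for C1-H1 is 0.25 Å shorter than the calculated value. On the barrier: the blind forecast of 84.0 kcal/mol for the barrier in electronic energy at B3LYP-D3/TZVP in the gas phase (above the reactant as the data set optimised it on its own) lies 14.6 kcal/mol over the calculated value.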